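`O=[N+]([O-])c1cccc([N:9]=[N+:4]=[N-:5])c1.FC(F)C[C:2]#[CH:7]`

Two bonds have to be made, N9-C7 and N5-C2, and the drawing shows none broken outright. The labelled step runs `O=[N+]([O-])c1cccc([N:9]=[N+:4]=[N-:5])c1.FC(F)C[C:2]#[CH:7]>>O=[N+]([O-])c1cccc(-[n:9]2[n:4][n:5][c:2](CC(F)F)[cH:7]2)c1`. The step drawn here, read from left to right, is a 1,3-dipolar cycloaddition of an azide to an alkyne.

On the left, N9, N4 and N5 form the azide chain. N9 is the nitrogen attached to the benzene ring, which carries a nitro group meta to it, and N5 is the free end of the chain. In the other partner, C2 and C7 share the triple bond: C7 is the terminal carbon with its hydrogen, and C2 bears a methylene group that leads on to a carbon with two fluorines. On the right stands a five-membered ring. Both ends of the azide chain have a new partner there: N9 has taken C7, N5 has taken C2, and N4 stays in the middle. N9 keeps the aryl group, C2 keeps the fluorinated chain, and C7 keeps its hydrogen. N4-N5 and C7-C2 are ring bonds on the right. The nitro group and the two fluorines stand unchanged on both sides.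

Anyone planning to make this compound has a few open points: where the top of the climb lies, how high it is, and what the step gives back in energy.

For the numbers, the level is B3LYP-D3(BJ)/def2-SVP in the gas phase, the energies are given in electronic energy and a barrier is counted from the complex of the two partners, unless something else is named. For the bonds, by bond order is meant the Wiberg bond order in the IAO basis, by charge the IAO charge.

Where on the path does the transition state lie? 31% of the stretch of the path in which the bonds change lies before the transition state. How far have the two forming bonds come at that transition state? The two forming bonds have made 23% of their change in bond order at the transition state, on average: by that measure (under 40% early, over 60% late) it is early; where it lies on the way, in per cent of the stretch, is another measure.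

The pairs of atoms to look at are N9 with C7 and N5 with C2. 31% of the way along the stretch of the path in which the bonds change, the electronic energy at B3LYP-D3(BJ)/def2-SVP in the gas phase lies 20.9 kcal/mol above the complex of the two partners; N9-C7 measures 2.21 Å (bond order 0.27), N5-C2 measures 2.15 Å (0.31).

How high is the barrier for this step? The calculation finds a 20.9 kcal/mol barrier at B3LYP-D3(BJ)/def2-SVP in the gas phase, in electronic energy, above the complex of the two partners. Beside it stands a 24.9 kcal/mol barrier at ωB97M-V/def2-TZVP//B3LYP-D3(BJ)/def2-SVP in the gas phase, in electronic energy, above the complex of the two partners. The path runs in one stage.

Look once more at N9-C7 and N5-C2. 97% of the way along the stretch of the path in which the bonds change, the electronic energy at B3LYP-D3(BJ)/def2-SVP in the gas phase lies 43.1 kcal/mol below the complex of the two partners; N9-C7 measures 1.50 Å (bond order 1.13), N5-C2 measures 1.39 Å (1.24). The path goes on beyond the point at 97% of that stretch: the energy there is still 22.0 kcal/mol above the minimum at the product end of the path. The step as drawn has a -65.1 kcal/mol reaction energy at B3LYP-D3(BJ)/def2-SVP in the gas phase, in electronic energy, between the minima at the two ends of the path.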